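In `CCO[C:8]1=[CH:2][N:4](C)[C:1](=[O:7])[C:5]1=O>>CCO[C:8](/[CH:2]=[N:4]/C)=[C:5]=O.[C-:1]#[O+:7]`, the bonds that have to be broken are N4-C1 and C1-C5, and no new connection between two atoms has to be made. As drawn, from left to right, this step is a loss of carbon monoxide from a pyrrole-2,3-dione to an imidoylketene. The reactant is a five-membered ring of one nitrogen and four carbons. Its nitrogen, N4, carries a methyl group and is bonded to C1 and C2. C1 is a carbonyl carbon, double-bonded to O7, and its ring neighbour C5 is a second carbonyl carbon. C5 is bonded to C8, which carries an ethoxy group and is double-bonded to C2, and C2 bears one hydrogen. The product side has two molecules. Carbon monoxide consists of C1 and O7 alone, and C1-O7 is drawn there as a triple bond, with a formal negative charge on C1 and a formal positive charge on O7. The other product is an open chain. In it, N4-C2 rises to a double bond and C8-C2 drops to a single bond. C5-C8 rises to a double bond, and C5 is the central carbon of the ketene unit. A reaction energy is the difference between the separate, relaxed molecules of the two sides; electronic energies in the gas phase are used throughout; one set of geometries, optimised at B3LYP-D3(BJ)/def2-SVP, serves both levels. The reaction energy of this step is 45.3 kcal/mol at B3LYP-D3(BJ)/def2-SVP, 34.4 kcal/mol at ωB97M-V/def2-TZVP: a shift of -10.9 kcal/mol. For this class (226 counted steps), the median shift is -10.5 kcal/mol and eight of ten fall between -11.2 kcal/mol and -9.6 kcal/mol; this step, one of those counted, lies inside that span. With a further step of this class in hand, take 10.5 kcal/mol off its reaction energy at B3LYP-D3(BJ)/def2-SVP to estimate the one at ωB97M-V/def2-TZVP; the margin is 0.9 kcal/mol, as far as that span reaches from the median; it is the shift's spread that the margin measures: how near either level comes to the true value is another matter. Applied to this step, the rule turns 45.3 kcal/mol into 34.8 kcal/mol (less 10.5 kcal/mol); the calculation at ωB97M-V/def2-TZVP has 34.4 kcal/mol; 0.4 kcal/mol apart, inside the margin.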